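Student: In `C/[N:6]=[CH:9]/[O:1][C:7](=O)c1cccc([N+](=O)[O-])c1>>C[N:6]([CH:9]=[O:1])[C:7](=O)c1cccc([N+](=O)[O-])c1`, what has to happen at N6-C7 and O1-C7, and what stands at the reacting atoms on each side?

Tutor: The bond to make is N6-C7, and the bond to break is O1-C7. As drawn, from left to right, this step is a Mumm rearrangement. Take the left side of the arrow. The reactant is an isoimide, built as an open chain. N6 carries a methyl group and is joined to C9 by a double bond. C9 carries one hydrogen and a single bond to O1. O1 is single-bonded to C7, and C7 is a carbonyl carbon with its own doubly bonded oxygen and a benzene ring. That ring has a nitro group meta to the point where C7 is attached. Now read the three atoms O1, C9 and N6 as a short chain, with C7 sitting on its oxygen end. On the right side, C7 sits on the nitrogen end, having passed from O1 to N6. The product is an imide. N6 now has three carbon partners, namely the methyl carbon, C9 and C7, and each of these is joined to it by a single bond. In the same change, C9-O1 rises to a double bond and C9-N6 drops to a single bond. C9 is now a formyl carbon, with O1 as its carbonyl oxygen, and C7 is the carbonyl carbon of an amide-type nitrogen link.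

By reaction energy is meant the difference between the reactant and the product, each at its lowest located minimum; the comparison is of electronic energies in the gas phase; both levels are run on one set of geometries, from B3LYP-D3(BJ)/def2-SVP. The reaction energy of this step is -15.4 kcal/mol at B3LYP/def2-SVP, -18.1 kcal/mol at B3LYP-D3(BJ)/def2-SVP; that is a shift of -2.7 kcal/mol. Among the 147 steps counted for this class, the median shift is -2.5 kcal/mol and eight of ten fall between -3.3 kcal/mol and -1.1 kcal/mol; this step, one of those counted, lies inside that span. As to a further step of the class, the estimate of the reaction energy at B3LYP-D3(BJ)/def2-SVP is the value at B3LYP/def2-SVP less 2.5 kcal/mol, with a margin of 1.4 kcal/mol, that span's farthest reach from its median; such a margin covers the move from one level to the other and says nothing of the error left at the second. This step by the rule: -15.4 kcal/mol less 2.5 kcal/mol comes to -17.9 kcal/mol, against -18.1 kcal/mol at B3LYP-D3(BJ)/def2-SVP, a gap of 0.2 kcal/mol, inside the margin.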